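Which bonds have to be made and broken in `O=[C:7]1[CH2:5][C:2](c2ccccc2F)=[CH:4][CH2:8][O:9]1>>O=[C:7]=[O:9].Fc1ccccc1[C:2](=[CH2:5])[CH:4]=[CH2:8]`, and what does the calculation give for the barrier of this step? The step drawn here, read from left to right, is a retro-hetero-Diels-Alder loss of carbon dioxide from a 3,6-dihydro-2-pyranone to a diene. C5-C7 and C8-O9 break, and no bond forms between atoms that were apart. The reactant is a cyclic ester with a six-membered ring of C7, C5, C2, C4, C8 and O9, in which C7 is the carbonyl carbon and O9 the ring oxygen. C5 is a methylene between C7 and C2, C8 is a methylene between C4 and O9, and C4 carries one hydrogen. C2 bears a phenyl ring with fluorine on an ortho carbon, and a double bond joins C2 to C4. In the products, C2-C4 drops to a single bond, C5-C2 rises to a double bond and C4-C8 rises to a double bond. O9-C7 also rises to a double bond, and C7 with its two oxygens makes up the carbon dioxide. The diene has C5 and C8 as its methylene ends, and the fluorophenyl group stands on its inner carbon C2. No structure was relaxed in a solvent model: each such model acts on the gas-phase geometries as they are; a barrier is counted from the reactant at its lowest located minimum; the level is B3LYP-D3(BJ)/def2-SVP throughout, and the kind of energy is electronic. In the gas phase this step's barrier is 36.9 kcal/mol; in a conductor-like polarizable continuum model of acetonitrile it is 34.3 kcal/mol, a shift of -2.6 kcal/mol with the change of medium. With 493 steps of this class counted, the median shift of the barrier is -2.4 kcal/mol; eight of ten lie between -4.2 kcal/mol and -0.8 kcal/mol; this step is one of the counted; it lies within that span. As for a further step of this class, the barrier in the gas phase less 2.4 kcal/mol serves as the estimate of the one in the conductor-like model of acetonitrile, the margin being 1.8 kcal/mol (so far does the span reach from its median); the margin speaks of the shift alone and leaves open whether the continuum model is right; the margin of this class is larger than half of its median shift (1.8 kcal/mol against 2.4 kcal/mol): in eight of ten counted steps the barrier shifts the same way, by -4.2 kcal/mol at one end and -0.8 kcal/mol at the other. Worked through for this step, 36.9 kcal/mol less 2.4 kcal/mol equals 34.5 kcal/mol; in the conductor-like model of acetonitrile the calculation finds 34.3 kcal/mol; the gap, 0.2 kcal/mol, lies inside the margin; had nothing been taken off, 2.6 kcal/mol would lie between the two.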